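Student: In `[H]/N=[C:8](N=C)/[C:3]([OH:2])=[CH:5]\O>>[H]/N=[C:8](\N=C)[CH:5](O)/[C-:3]=[O+:2]/[H]`, which bonds have to be made and broken, and at which atoms?

Tutor: C8-C5 forms and C3-C8 breaks. The bonds that change in this step: a carbon-carbon bond forms, a carbon-carbon bond breaks, a carbon-oxygen single bond becomes a double bond and a carbon-carbon double bond becomes a single bond; the members of its class, steps that start from one molecule, drawn from a public data set and recomputed here, share this pattern. The sorting looks at the changing bonds and at which of them share an atom, at nothing beyond in the molecule; the members hold up to 10 non-hydrogen atoms.

Start with the reactant and read it along the chain. It is an open chain, drawn neutral at every atom. C8 has three neighbours: a nitrogen joined to it by a double bond and bearing a hydrogen, a second nitrogen joined to it by a single bond, and C3. That second nitrogen carries a double bond to a methylene end. C3 bears the hydroxy group of O2 and is double-bonded to C5. C5 bears one hydrogen and a second hydroxy group, which puts a hydroxy group on each end of the C3-C5 double bond.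

Now take the bonds by label. C3-O2 rises to a double bond, and C3-C5 drops to a single bond. Three of the four changing bonds meet at C3, and C8-C5 and C3-C8 share C8. At the saddle point three of the four labelled atoms form a ring, and the other labelled atom lies outside it.

The product holds the new bond C8-C5, and C5 now has four single bonds: to C8, to C3, to its hydrogen and to its hydroxy oxygen. C3 has two neighbours, C5 and O2, and carries a formal negative charge. O2 bears its hydrogen and a formal positive charge.

Both barriers count from the minimum at the reactant end of the path, at B3LYP-D3(BJ)/def2-SVP, with geometries and harmonic frequencies of that level, as an ideal gas at 298.15 K and 1 atm; in this class one molecule passes through the saddle point. Zero-point energy, thermal enthalpy and entropy all change on the way up; the first two changes, and minus the temperature times the third, make the electronic barrier a free energy of activation. This step's barrier goes from 74.7 kcal/mol in electronic energy to 73.4 kcal/mol in free energy: by -1.3 kcal/mol. 65 of this class's steps give a median correction of -1.3 kcal/mol; their middle four fifths span -2.2 kcal/mol to -0.6 kcal/mol; the step told here lies inside that range. A margin of 0.9 kcal/mol around the electronic barrier less 1.3 kcal/mol took in at least four in five of these steps: keep it for a further step. Applied here the rule yields 73.4 kcal/mol, the calculation 73.4 kcal/mol; that leaves 0.0 kcal/mol, which is inside the margin.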